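Let us put both reactions on the board and take our time with them: the first reaction is `C=[CH:5][CH:9](N)[C:10](=O)[NH:2]C>>N[CH:9]=[C:10]=O.C=[CH:5][NH:2]C`, and the second reaction is `[H]/N=C1/CC[CH2:3][O:12]1>>[H][H].[H]/N=C1/CC[C-:3]=[O+:12]1`. Each arrow has one molecule on its left and two on its right, and in each drawing the labels sit on the atoms whose bonds change.

We begin with the first reaction and read its left side with care. The molecule that goes in is an open chain with no ring anywhere in it. At the left end stands a terminal methylene, double-bonded to C5, and C5 carries one hydrogen; these two carbons are a vinyl group. C5 is joined to C9, a saturated carbon with one hydrogen, a free amino group and the carbonyl carbon C10 around it. C10 has its double bond to oxygen and its single bond to N2, and N2 carries one hydrogen and a methyl group. We are looking at a secondary amide whose alpha carbon bears both an amino group and a vinyl group.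

Four bonds change. N2-C5 forms. C9-C5 breaks. N2-C10 breaks. C9-C10 rises to a double bond. Follow the vinyl group with a finger: it starts on C9 and ends on N2, with its own double bond untouched. The amide nitrogen comes away from its carbonyl carbon in the same step. At the saddle point N2, C5, C9 and C10 make up a ring of four atoms.

On the right we find two molecules. One keeps C9 and C10, with the amino group and the hydrogen still on C9 and the oxygen still on C10, and double bonds now run from C9 through C10 to that oxygen: a ketene with an amino group on it. The other keeps N2 with its methyl group and its hydrogen, and N2 now carries the vinyl group directly: a secondary amine with its nitrogen on a vinyl carbon. Going round the drawing and ticking off hydrogens, we count ten bonds to hydrogen on the left and ten on the right, each hydrogen on the atom that carried it at the start.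

The level is ωB97M-V/def2-TZVP on geometries from B3LYP-D3(BJ)/def2-SVP in the gas phase throughout; each barrier is counted from the minimum at the reactant end of the path. Temperature 298.15 K; zero-point and thermal terms from a frequency calculation at B3LYP-D3(BJ)/def2-SVP. The first reaction's barrier in kcal/mol: electronic energy 89.5; with zero-point energy 86.7; enthalpy 86.5; free energy (harmonic, 1 atm) 87.6; free energy (low modes after Grimme, 1 M) 87.2.

Now the second reaction, again from the left of its arrow. The molecule that goes in is a ring of five atoms. Going round from O12 we meet C3, then two methylene carbons, then a carbon that closes the ring back onto O12. That carbon carries an imine outside the ring, a double bond to a nitrogen with one hydrogen on it. C3 is itself a methylene carbon, and its two hydrogens are H3a and H3b.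

Four bonds change here too. C3-H3a breaks. C3-H3b breaks. H3a-H3b forms. C3-O12 rises to a double bond. Both hydrogens leave the same carbon and go off joined to each other, and at the saddle point C3, H3a and H3b make up a ring of three atoms with O12 standing outside it.

On the right stands a hydrogen molecule, which was nowhere on the left. Beside it stands the ring of five atoms, whole, with its imine in place and its two other methylene carbons in place. C3 now has no hydrogen at all, and the drawing gives it a formal minus charge, with a formal plus charge on O12 and a double bond between the two; the molecule as a whole stays neutral. Counting again, we find seven bonds to hydrogen on the left, six on the three methylene carbons and one on the imine nitrogen. Five of those seven remain in the ring on the right, and the hydrogen molecule brings the one new bond to hydrogen.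

Lay the two drawings next to each other. Each has one bond that forms, two that break and one that rises to a double bond. The first starts from eight heavy atoms and the second from six. In the first, an open chain is cut into two molecules that each carry several heavy atoms; in the second, a ring comes through whole and what leaves is a pair of hydrogen atoms.

From electronic energy to free energy, the second reaction's barrier in kcal/mol reads 93.4 (electronic energy), 86.5 (zero-point energy added), 86.6 (enthalpy), 86.4 (free energy, harmonic, 1 atm), 86.4 (free energy, low modes after Grimme, 1 M).

From 1 atm to 1 M neither free-energy barrier moves: in each reaction one species becomes one saddle point. What is left of the last step once the standard state is set aside, about -0.3 in the first reaction and about 0.0 kcal/mol in the second, is the low modes' treatment after Grimme.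

Reading across the two arrows, one or more of the bonds that form or break in the second reaction end at a hydrogen atom, in the first reaction none does; both start from one molecule and end as more than one; the two are paired because their electronic barriers lie within 5.0 kcal/mol, their heavy atoms within three, they share no molecule and are not of one class.

The second reaction's barrier is the higher by 3.9 kcal/mol in electronic energy; in free energy (low modes after Grimme, 1 M) no more than 1.0 kcal/mol lies between the two. Zero-point energy changes the first reaction's barrier less the second's by +4.1, the step to enthalpy by -0.3, the step to free energy by +1.3 and the last step by -0.4 kcal/mol: +4.7 kcal/mol in all, from -3.9 kcal/mol in electronic energy to +0.8 kcal/mol in free energy (low modes after Grimme, 1 M); a plus raises the first reaction's barrier against the second's. No other step moves the gap as far as zero-point energy does; in 81 of every 100 pairs of this kind (a hydrogen at the changing bonds in one reaction alone; both from one molecule to more than one) drawn as this one is, computed alike, in which one step leads at all, the same step leads. Adding zero-point energy moves the second reaction's barrier by -6.9 and the first reaction's by -2.8 kcal/mol: the second reaction's step is the lower by 4.1 kcal/mol.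

C3-H3a sits on the methylene carbon of the ring right beside the ring oxygen O12. Above 2,500 cm-1 the first reaction has ten modes in the reactant and ten at the saddle point, the second seven and five; in both the first count equals the number of bonds to hydrogen atoms; C3-H3a and C3-H3b, the two bonds to hydrogen that break in the second reaction, stand beside two such modes that are missing at its saddle point; the first reaction has no bond to hydrogen that breaks and keeps every such mode. Taking the stretches of the bonds to hydrogen on one side and everything else on the other, the modes above 2,500 cm-1 move the first reaction's barrier by 0.0 and the second's by -8.8 kcal/mol: the second reaction's part is the lower by 8.8 kcal/mol; all other modes together move the first's by -2.8 and the second's by +1.9 kcal/mol. Of our two reactions, the second is the one that sheds a hydrogen molecule, and in this pair, as in 82 of 100 of its kind, the lower zero-point step is that of the reaction with a hydrogen among the atoms whose bonds form or break; here every pair of the kind is counted, whichever step leads, and only the two zero-point steps are compared. The modes above 2,500 cm-1 are the stretches of the bonds to hydrogen; in the second reaction the two bonds to hydrogen that break have no such stretch at the saddle point, and these stretches' zero-point energy comes off the barrier; of the 8.8 kcal/mol that the modes above 2,500 cm-1 put between the two zero-point steps, all other modes together take back 4.7 kcal/mol.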